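I take the drawing as it stands: `Cc1nc(N2[C@@H](C=C(C)N2)C)nc(n1)NC[CH:6]=[CH2:5].C1CCCC([C:9]#[N+:4][O-:3])C1>>CC1NN([C@H](C)C=1)c1nc(C)nc(n1)NC[C@@H:6]1[O:3][N:4]=[C:9](C2CCCCC2)[CH2:5]1`. The forecaster thought that one transition state would carry both new bonds, to unequal extents. The forecaster was shown the drawings, the changing bonds, the method and what was asked, but no number.

The drawing shows a cycloaddition of a nitrile oxide to a terminal alkene.

I read the atoms. C5 is the terminal carbon of the alkene. C6 is its inner carbon, and it carries the methylene group on the amino nitrogen. That nitrogen sits on the triazine ring. C9 is the carbon of the nitrile oxide and bears the cyclohexyl group. O3 is the oxygen of the nitrile oxide, bonded to N4. C5-C9 and C6-O3 are the new bonds. C5-C6 turns into a single bond. C9-N4 is a triple bond in the reactant and a double bond in the product. The product carries a five-membered ring. I commit to that reading.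

Now the lengths at the transition state. The forecaster reasoned that carbon-carbon bonding should go further here. It argued that C5 should be unhindered. It reasoned that C9 should have a large frontier orbital coefficient. The forecaster expected C5-C9 to be the shorter forming bond. The forecaster expected C6-O3 to be longer because the substituent on C6 would hold it back. The forecaster assumed that oxygen would bind late in a transition state of this kind.

Then the barrier. The forecaster expected the bending of the nitrile oxide away from linearity to be the main cost. It mistakenly took the cyclohexyl group, which sits directly on the reacting carbon C9, to be remote, and so judged that the group would not add much. It reasoned that the large and polarisable substrate would attract the nitrile oxide. It pictured the side-chain amino hydrogen close to the negatively charged oxygen. It pictured the triazine ring in dispersive contact with the cyclohexyl group. The forecaster concluded that these attractions should stabilise the transition state and bring the barrier down.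

Now I open the calculation. Both geometries and energies are those of the neural network potential OrbMol v2. The potential stands in for ωB97M-V/def2-TZVPD. Energies and geometries both include a correction from a small network taught on similar steps at the potential's target DFT level. Barriers are counted from the separated molecules, as gas-phase electronic energy.

How high is the climb? The calculation yields a 9.0 kcal/mol barrier. The blind guess of 10.5 kcal/mol for the barrier ended up 1.5 kcal/mol too high. I set the two sides of the drawing against each other and get a reaction energy that comes to -49.9 kcal/mol between the separate, relaxed molecules of both sides. The barrier belongs to one initial conformer.

I turn to the transition state. Wiberg bond orders and charges come from GFN2-xTB. In the reacting groups I find a bond order of 1.67 for C5-C6 at the saddle, a bond order of 2.10 for C9-N4 and a bond order of 1.36 for N4-O3. Charge comes next. The substrate has given up electron density at the transition state, and the cyclohexyl nitrile oxide has taken up electron density at the saddle point.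

Now C5-C9. The computed structure has C5-C9 of length 2.16 Å at the saddle. The forecast of 2.25 Å for C5-C9 ended up 0.09 Å too long. Beside that I put a bond order of 0.28 for C5-C9 and C5-C9 measuring 1.51 Å at the product end of the path.

I turn to C6-O3 and note a bond order of 0.21 for C6-O3 at the transition state and C6-O3 measuring 1.45 Å at the path's end. The computed structure shows C6-O3 measuring 2.26 Å at the transition state. The forecast of 2.40 Å for C6-O3 came out 0.14 Å too long.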